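Read as drawn, the two reactions share everything but one group. The nitrones `[CH2:4]=[N+:3]([O-:6])c1ccccc1` and `[CH2:4]=[N+:3]([O-:6])CC` each meet the same alkene, `[CH2:7]=[CH:2]C(N)=O`; the phenyl member carries its phenyl group on N3, and the ethyl member carries its ethyl group on that same atom. In the alkene a carboxamide group sits on C2, and C7 is the open methylene end. In the nitrone C4 is the methylene end and O6 is the oxygen, and N3 is bonded to both. N3 gains no new bond itself, so the varied group stands next to the two nitrone atoms that do. C4-C7 forms and O6-C2 forms. C4-N3 drops to a single bond and C7-C2 drops to a single bond, and a ring of five atoms closes with N3 in it.

The forecaster reasoned that an ethyl group would push density toward the nitrone and would cost nothing as N3 pyramidalizes. A phenyl group would conjugate with the nitrone system in the planar reactant and would lose that delocalization on the way up. It should also be the weaker donor and should leave C4 less nucleophilic. The forecaster concluded that the ethyl member would have the lower barrier. It guessed a size for the gap as well.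

Throughout, barriers are counted from the separated molecules; unless something else is named they are given in electronic energy, in the gas phase, at ωB97M-V/def2-TZVP//B3LYP-D3(BJ)/def2-SVP. The blind forecast that the ethyl member would have the lower barrier does not hold: the barrier in electronic energy above the separated molecules at ωB97M-V/def2-TZVP//B3LYP-D3(BJ)/def2-SVP in the gas phase for the phenyl member, 3.6 kcal/mol, is lower than that for the ethyl member, 7.4 kcal/mol. On the size of the difference, the blind forecast of 2.0 kcal/mol for the gap by which the ethyl member would lie below the other, both barriers taken in electronic energy above the separated molecules at ωB97M-V/def2-TZVP//B3LYP-D3(BJ)/def2-SVP in the gas phase, came out 5.8 kcal/mol too large. In the calculation, the barrier in electronic energy above the separated molecules at ωB97M-V/def2-TZVP//B3LYP-D3(BJ)/def2-SVP in the gas phase of the phenyl member lies 3.8 kcal/mol below that of the ethyl member.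

The two transition states can now be taken bond by bond, beginning at C4, the carbon next to N3. C4-C7 at the transition state of the ethyl member, 2.06 Å, is shorter than that bond at the transition state of the phenyl member, 2.10 Å. The other new bond closes from O6, also next to N3, onto C2. O6-C2 at the transition state of the phenyl member, 2.29 Å, is longer than that bond at the transition state of the ethyl member, 2.25 Å.

Lengths are one measure of these bonds and bond orders are another. Wherever progress is discussed, by bond order is meant the Wiberg bond order in the IAO basis, at B3LYP-D3(BJ)/def2-SVP. For the progress of the two new bonds, the two members are about the same in the share of its change in bond order that C4-C7 has made and the share of its change in bond order that O6-C2 has made, all at the transition state. Within the ethyl member, C4-C7 is further along than O6-C2 at the transition state of the ethyl member. As for the position of the saddle point along the path, the transition state is early in both members.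

At the end of the step stand the two products, `NC(=O)[C@H]1CCN(c2ccccc2)O1` and `CCN1CC[C@H](C(N)=O)O1`. The reaction energy in electronic energy between the separate, relaxed molecules of the two sides at ωB97M-V/def2-TZVP//B3LYP-D3(BJ)/def2-SVP in the gas phase for the phenyl member, -41.3 kcal/mol, is lower than that for the ethyl member, -37.3 kcal/mol. A second pair of barriers stands beside the first: the barrier in electronic energy above the separated molecules at B3LYP-D3(BJ)/def2-SVP in the gas phase for the phenyl member, -2.6 kcal/mol, is lower than that for the ethyl member, 1.9 kcal/mol.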